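`[CH:4]#[N+:6][S-:7].C[C:2](c1ncco1)=[O:3]>>C[C@:2]1(c2ncco2)[S:7][N:6]=[CH:4][O:3]1`

`C[C:4]#[N+:6][S-:7].C[C:2](c1ncco1)=[O:3]>>C[C:4]1=[N:6][S:7][C@@:2](C)(c2ncco2)[O:3]1`

Taken from left to right as drawn, each of the two reactions is a 1,3-dipolar cycloaddition of a nitrile sulfide to a carbonyl group.

The single change between the two reactions is the group on C4: the hydrogen member has a hydrogen atom there, the methyl member a methyl group. On the left-hand side of each stand two molecules. One is the nitrile sulfide, a chain of C4, N6 and S7 with a triple bond C4-N6, a positive formal charge on N6 and a negative one on S7. The other, shared by both members, is a ketone whose carbonyl carbon C2 carries a methyl group and an oxazole ring and is double-bonded to O3. On the right-hand side stands one molecule, with a five-membered ring of C2, O3, C4, N6 and S7. It has two bonds that the left-hand side lacks: C4-O3 and S7-C2. Of the bonds already present, C4-N6 is a double bond on the right where it was triple on the left, and O3-C2 drops to a single bond; the formal charges are gone. The changed group sits directly on C4, an atom whose bonds change: on the left at the end of the nitrile sulfide chain, on the right on the ring carbon between O3 and N6.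

One definition serves both members: right-hand side less left-hand side, taken between the separate, relaxed molecules of the two sides; reactants and products keep the structures optimised at B3LYP-D3(BJ)/def2-SVP, where their harmonic frequencies are computed as well; what is compared throughout is the reaction energy at B3LYP-D3(BJ)/def2-SVP in the gas phase; reaction energies are ranked with their signs, the more negative being the lower, and not ranked at 1.0 kcal/mol or less apart; the conditions behind a free energy are an ideal gas at 1 atm for each molecule, and 298.15 K; where two molecules become one, the free motion of two is traded for vibration in one, and the entropy so lost puts the reaction energy in free energy above the electronic one.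

Taken in electronic energy, the reaction energy is -31.6 kcal/mol in the hydrogen member's case and -30.2 kcal/mol in the methyl member's; the two differ by 1.4 kcal/mol, with the hydrogen member the lower.

For the reaction energy in free energy the calculation returns -15.3 kcal/mol for the hydrogen member and -14.0 kcal/mol for the methyl member, so that the hydrogen member lies 1.3 kcal/mol lower.

The difference, the methyl member's reaction energy less the hydrogen member's, is what a formal exchange would cost or give: the methyl member's reaction forwards together with the hydrogen member's backwards.

The hydrogen member's reaction energy shifts by +16.3 kcal/mol between electronic energy and free energy; the methyl member's shifts by +16.2 kcal/mol; the difference reads +1.4 kcal/mol in electronic energy and +1.3 kcal/mol in free energy and so changes by 0.1 kcal/mol.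

The count for this class covers 38 pairs built from 36 reactions: one reaction energy shifts by 16.7 kcal/mol and a pair's difference by 0.9 kcal/mol (median sizes); in eight pairs out of ten the difference changes by 1.1 kcal/mol at most; for the 31 pairs that can be ranked in electronic energy, the ranking in free energy is the same in 30, reversed in none and too close to call in 1; this pair is one of the pairs counted for the class.

For one more pair from the class, the difference in free energy can be put equal to the one in electronic energy, a rule that is off by 1.1 kcal/mol or less eight times out of ten; in 30 of the 31 ranked pairs the lower member stays the same; single reaction energies are shifted at least twice as much, 16.7 kcal/mol against 0.9 kcal/mol in the median; the 1.1 kcal/mol reflects how the differences scatter, not how accurate the harmonic treatment is.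

Carried over unchanged, this pair's difference would be off by 0.1 kcal/mol, within the 1.1 kcal/mol allowed; in electronic energy as in free energy, the lower reaction energy belongs to the hydrogen member.

How often such an estimate holds was counted on some computed cases of the class; for further cases it may hold less often.

B3LYP-D3(BJ)/def2-SVP puts the electronic reaction energies too high: on the same geometries ωB97M-V/def2-TZVP gives -38.7 kcal/mol for the hydrogen member and -37.5 kcal/mol for the methyl member.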